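Groups on the reacting atoms, straight from the drawing: `C=C/[CH:1]=[N+:3](/C)[O-:8].C[C:5](C(F)(F)F)=[CH2:4]>>C=C[C@@H:1]1[N:3](C)[O:8][C@:5](C)(C(F)(F)F)[CH2:4]1`. C1 carries one hydrogen and a vinyl group, and its neighbour N3 carries a methyl group and O8. On the other partner, C4 is a methylene end, while C5 bears a methyl group and a trifluoromethyl group. As drawn, from left to right, this step is a 1,3-dipolar cycloaddition of a nitrone to an alkene. Two bonds form, C1-C4 and O8-C5, and they close a five-membered ring made of C1, N3, O8, C5 and C4. C1-N3 drops to a single bond, and so does C4-C5. The saddle point on this path is the endo one. Endo and exo go by the alkene's methyl group here, and not by its trifluoromethyl group. What I want pinned down for later: how high is its barrier, and how many different numbers can correctly be called the barrier of this one structure?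

The level is ωB97M-V/def2-TZVP//B3LYP-D3(BJ)/def2-SVP in the gas phase, the energies are given in electronic energy and a barrier is counted from the separated molecules, unless something else is named. Counted that way, the saddle point stands at a barrier of 14.8 kcal/mol above the separated molecules, in electronic energy at ωB97M-V/def2-TZVP//B3LYP-D3(BJ)/def2-SVP in the gas phase.

Now through the kinds of energy, one at a time. Zero-point energy comes in with a barrier of 16.0 kcal/mol above the separated molecules, in electronic energy with zero-point energy at ωB97M-V/def2-TZVP//B3LYP-D3(BJ)/def2-SVP in the gas phase. As a shift, going from electronic energy to electronic energy with zero-point energy at B3LYP-D3(BJ)/def2-SVP in the gas phase raises the barrier, counted from the separated molecules, by 1.2 kcal/mol. Enthalpy is next, with a barrier of 15.3 kcal/mol above the separated molecules, in enthalpy at ωB97M-V/def2-TZVP//B3LYP-D3(BJ)/def2-SVP in the gas phase. Its shift also gets a note: going from electronic energy to enthalpy at B3LYP-D3(BJ)/def2-SVP in the gas phase moves the barrier, counted from the separated molecules, by 0.5 kcal/mol: the two values count as about the same. Free energy brings a barrier of 29.8 kcal/mol above the separated molecules, in free energy (harmonic, 1 atm) at ωB97M-V/def2-TZVP//B3LYP-D3(BJ)/def2-SVP in the gas phase. Grimme's treatment of the low modes gives a barrier of 30.1 kcal/mol above the separated molecules, in free energy (low modes after Grimme, 1 atm) at ωB97M-V/def2-TZVP//B3LYP-D3(BJ)/def2-SVP in the gas phase. The standard state is the reference that a free energy refers to, a fixed pressure for a gas and a fixed molar concentration for a dissolved species. Changing it, the calculation places the saddle point at a barrier of 27.9 kcal/mol above the separated molecules, in free energy (harmonic, 1 M) at ωB97M-V/def2-TZVP//B3LYP-D3(BJ)/def2-SVP in the gas phase. With Grimme's low modes on top, the entry is a barrier of 28.2 kcal/mol above the separated molecules, in free energy (low modes after Grimme, 1 M) at ωB97M-V/def2-TZVP//B3LYP-D3(BJ)/def2-SVP in the gas phase. In shifts, going from electronic energy to free energy (harmonic, 1 M) at B3LYP-D3(BJ)/def2-SVP in the gas phase raises the barrier, counted from the separated molecules, by 13.1 kcal/mol.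

Same geometries, other levels now. On the geometries optimised at B3LYP-D3(BJ)/def2-SVP, the saddle point's and those of the minima on both sides, the barrier in electronic energy above the separated molecules in the gas phase comes to 10.2 kcal/mol at B3LYP-D3(BJ)/def2-SVP, 13.4 kcal/mol at M06-2X/6-311+G(d,p), 15.7 kcal/mol at ωB97X-D/6-311+G(d,p), 18.0 kcal/mol at ωB97X-D/def2-TZVP and 14.8 kcal/mol at ωB97M-V/def2-TZVP. Shift by shift, in electronic energy in the gas phase, the change from B3LYP-D3(BJ)/def2-SVP to M06-2X/6-311+G(d,p)//B3LYP-D3(BJ)/def2-SVP raises the barrier, counted from the separated molecules, by 3.2 kcal/mol. Likewise, in electronic energy in the gas phase, the change from B3LYP-D3(BJ)/def2-SVP to ωB97X-D/6-311+G(d,p)//B3LYP-D3(BJ)/def2-SVP raises the barrier, counted from the separated molecules, by 5.5 kcal/mol. Then, in electronic energy in the gas phase, the change from B3LYP-D3(BJ)/def2-SVP to ωB97X-D/def2-TZVP//B3LYP-D3(BJ)/def2-SVP raises the barrier, counted from the separated molecules, by 7.8 kcal/mol.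

Last question: where does the path lead?

The step has a reaction energy of -15.9 kcal/mol between the minima at the two ends of the path, in electronic energy at B3LYP-D3(BJ)/def2-SVP in the gas phase.

The step has a reaction energy of -24.3 kcal/mol between the minima at the two ends of the path, in electronic energy at ωB97M-V/def2-TZVP//B3LYP-D3(BJ)/def2-SVP in the gas phase.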